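`[H]/N=[CH:7]/[C:6](=C)[N:8]=[C:2](C)[CH3:1]`

Start with what sits where. C2 is an imine carbon with two methyl groups on it, and one of those methyls, C1, carries H1. The imine nitrogen, N8, is bonded on its other side to C6. C6 has two more neighbours: a methylene end held by a double bond, and C7, the carbon of a second imine. C7 bears one hydrogen of its own, and its nitrogen bears one too. So the two imine carbons, C2 and C7, are linked through N8 and C6.

The reaction as drawn is `[H]/N=[CH:7]/[C:6](=C)[N:8]=[C:2](C)[CH3:1]>>C=[C:6]=[N:8][C:2](C)=[CH2:1].N=[CH2:7]`.

One molecule goes in and two come out. Set the two sides against each other and the bookkeeping is plain. C7-H1 forms, while C1-H1 breaks and C6-C7 breaks, so the small imine leaves as its own molecule with H1 on its carbon. C1-C2 rises to a double bond, C2-N8 drops to a single bond, and C6-N8 rises to a double bond. That leaves C6 as the middle carbon of a chain with two double bonds, one to its methylene end and one to N8. It also leaves C1 as a new methylene end on C2, which keeps its other methyl group. The reacting atoms C1, C2, N8, C6, C7 and H1 make a ring of six atoms at the transition state.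

What would a chemist forecast from that drawing alone? The forecaster reasoned that the step had no polar driving force to help it. It reasoned that H1 stood on an unactivated methyl carbon (a mistake, since C1 is α to an imine, which activates it), and that the imine nitrogen on C7 could take up negative character only weakly. The forecaster judged the cumulated product less stable than the conjugated reactant, so the step should run uphill. The barrier would have to exceed that energy cost, and the forecaster inferred a figure for it on those lines. The forecaster expected C1-H1 to change earlier than C6-C7. The forecaster pictured C1-H1 stretching and pushing electron density onto N8, and it reasoned that C6-C7 would lengthen decisively only with that density in place. It expected C6-C7 to break past the transition state. The forecaster expected a single passage with no intermediate along it. A step so uphill should have a transition state like the products, and the forecaster judged it late.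

Now to the calculation: what follows is electronic energy at B3LYP-D3(BJ)/def2-SVP in the gas phase wherever nothing else is named, with each barrier counted from the minimum at the reactant end of the path. The bond orders are of Wiberg's kind, in the IAO basis. The bonds to watch at each point are C7-H1, C1-H1 and C6-C7.

26% into the stretch of the path in which the bonds change, the electronic energy at B3LYP-D3(BJ)/def2-SVP in the gas phase stands at 49.5 kcal/mol above the minimum at the reactant end of the path; C7-H1 is 1.74 Å long (bond order 0.10), C1-H1 is 1.13 Å long (0.81), C6-C7 is 1.79 Å long (0.81).

Where does the transition state lie? The transition state lies at 50% of the stretch of the path in which the bonds change. The blind forecast that the transition state would be late holds: judged by how far the bond changes have come, the transition state is late. The climb to it comes out as a barrier of 76.4 kcal/mol in electronic energy above the minimum at the reactant end of the path at B3LYP-D3(BJ)/def2-SVP in the gas phase. Beside that barrier stands a barrier of 82.2 kcal/mol in electronic energy above the minimum at the reactant end of the path at ωB97M-V/def2-TZVP//B3LYP-D3(BJ)/def2-SVP in the gas phase. On the height of that climb, the blind forecast of 47.0 kcal/mol for the barrier in electronic energy above the minimum at the reactant end of the path at B3LYP-D3(BJ)/def2-SVP in the gas phase lies 29.4 kcal/mol under the calculated value.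

Do the bonds change together or one after the other? C1-H1 reaches half of its change at 42% of the stretch of the path in which the bonds change; C7-H1 reaches half of its change at 44% of that stretch; C6-C7 reaches half of its change at 48% of that stretch. Concerning the sequence, the blind forecast that C1-H1 would change before C6-C7 along the path has these numbers leaning in its favour: they put C1-H1 ahead, though not by enough on every measure for a firm call. As for the shape of the path, the forecast that the path would run in one stage holds: the path has a single stage.

Next, go on past the transition state and read the same three bonds again.

97% into the stretch of the path in which the bonds change, the electronic energy at B3LYP-D3(BJ)/def2-SVP in the gas phase stands at 56.7 kcal/mol above the minimum at the reactant end of the path; C7-H1 is 1.09 Å long (bond order 0.88), C1-H1 is 1.96 Å long (0.04), C6-C7 is 2.37 Å long (0.08). At 97% of that stretch the path is not yet at its end: the energy there lies 19.5 kcal/mol above the minimum at the product end of the path. The whole step has a reaction energy in electronic energy between the minima at the two ends of the path at B3LYP-D3(BJ)/def2-SVP in the gas phase that comes to 37.2 kcal/mol.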